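The bonds to be made and broken can be read off the reaction as drawn: `Clc1ccc([N:2]=[N+:1]=[N-:4])cc1.[CH2:7]=[CH2:9]>>Clc1ccc([N:2]2[N:1]=[N:4][CH2:9][CH2:7]2)cc1`. N2-C7 forms and N4-C9 forms, and the product holds a ring of five atoms. The drawing shows no bond that breaks outright. C7-C9 drops to a single bond, and N2-N1 drops to a single bond. The aryl ring with its chlorine stays on N2.

As drawn, from left to right, this step is a 1,3-dipolar cycloaddition of an azide to an alkene.

Where do the structures come from? The saddle point and the minima on both sides were optimised at B3LYP-D3(BJ)/def2-SVP, and every other level here is a single point on those geometries.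

What does going to another level do to the barrier of this step? Energies are given in electronic energy at B3LYP-D3(BJ)/def2-SVP in the gas phase and a barrier is counted from the separated molecules, unless something else is named. Two levels carry functionals of their own. With B3LYP-D3(BJ)/def2-SVP as the reference, PBE0-D3(BJ)/def2-TZVP//B3LYP-D3(BJ)/def2-SVP gives a barrier, counted from the separated molecules, that is 2.1 kcal/mol higher, in electronic energy in the gas phase. Next, with B3LYP-D3(BJ)/def2-SVP as the reference, ωB97M-V/def2-TZVP//B3LYP-D3(BJ)/def2-SVP gives a barrier, counted from the separated molecules, that is 6.2 kcal/mol higher, in electronic energy in the gas phase.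

What of the three remaining levels, which share one functional and differ in basis set? With B3LYP-D3(BJ)/def2-SVP as the reference, ωB97X-D/def2-SVP//B3LYP-D3(BJ)/def2-SVP gives a barrier, counted from the separated molecules, that is 4.1 kcal/mol higher, in electronic energy in the gas phase. Then, with B3LYP-D3(BJ)/def2-SVP as the reference, ωB97X-D/def2-TZVP//B3LYP-D3(BJ)/def2-SVP gives a barrier, counted from the separated molecules, that is 7.4 kcal/mol higher, in electronic energy in the gas phase. Finally, with B3LYP-D3(BJ)/def2-SVP as the reference, ωB97X-D/6-311+G(d,p)//B3LYP-D3(BJ)/def2-SVP gives a barrier, counted from the separated molecules, that is 5.1 kcal/mol higher, in electronic energy in the gas phase.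

Which barrier does each level give, taken in the same order? The reference carries a barrier of 12.9 kcal/mol above the separated molecules, in electronic energy at B3LYP-D3(BJ)/def2-SVP in the gas phase. Next comes a barrier of 15.0 kcal/mol above the separated molecules, in electronic energy at PBE0-D3(BJ)/def2-TZVP//B3LYP-D3(BJ)/def2-SVP in the gas phase. After it stands a barrier of 19.1 kcal/mol above the separated molecules, in electronic energy at ωB97M-V/def2-TZVP//B3LYP-D3(BJ)/def2-SVP in the gas phase. Among the three that share one functional, the line opens with a barrier of 17.0 kcal/mol above the separated molecules, in electronic energy at ωB97X-D/def2-SVP//B3LYP-D3(BJ)/def2-SVP in the gas phase. Then comes a barrier of 20.3 kcal/mol above the separated molecules, in electronic energy at ωB97X-D/def2-TZVP//B3LYP-D3(BJ)/def2-SVP in the gas phase. The line ends with a barrier of 18.0 kcal/mol above the separated molecules, in electronic energy at ωB97X-D/6-311+G(d,p)//B3LYP-D3(BJ)/def2-SVP in the gas phase.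

And how does the step come out from one side of the reaction to the other? The reference carries a reaction energy of -29.4 kcal/mol between the separate, relaxed molecules of the two sides, in electronic energy at B3LYP-D3(BJ)/def2-SVP in the gas phase. Next comes a reaction energy of -33.1 kcal/mol between the separate, relaxed molecules of the two sides, in electronic energy at PBE0-D3(BJ)/def2-TZVP//B3LYP-D3(BJ)/def2-SVP in the gas phase. After it stands a reaction energy of -31.4 kcal/mol between the separate, relaxed molecules of the two sides, in electronic energy at ωB97M-V/def2-TZVP//B3LYP-D3(BJ)/def2-SVP in the gas phase. Among the three that share one functional, the line opens with a reaction energy of -36.2 kcal/mol between the separate, relaxed molecules of the two sides, in electronic energy at ωB97X-D/def2-SVP//B3LYP-D3(BJ)/def2-SVP in the gas phase. Then comes a reaction energy of -30.2 kcal/mol between the separate, relaxed molecules of the two sides, in electronic energy at ωB97X-D/def2-TZVP//B3LYP-D3(BJ)/def2-SVP in the gas phase. The line ends with a reaction energy of -32.7 kcal/mol between the separate, relaxed molecules of the two sides, in electronic energy at ωB97X-D/6-311+G(d,p)//B3LYP-D3(BJ)/def2-SVP in the gas phase.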